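Which groups sit on the reacting atoms in `c1c[c:6]c(OC[CH:9]=[CH2:2])c(c1C)CC1C([C@@]([C@H](O)CC=1C)(C)O)=O>>O1C[C@@H:9]([c:6]2c1c(CC1=C(C[C@H]([C@](C)(O)C1=O)O)C)c(C)cc2)[CH2:2]`? C6 is a carbon of the benzene ring that carries the unpaired electron and no hydrogen. Its ring neighbour bears the ether oxygen, and that oxygen is tied through a methylene group to C9. C9 is the inner carbon of the allyl double bond, and C2 is its terminal methylene carbon. The next ring carbon holds a methylene group linked to the second ring, with its ketone and two hydroxyl groups.

Which bonds change? C9-C6 forms, and C2-C9 turns into a single bond. In the product, C2 carries the unpaired electron. The reaction is a five-membered ring closure by an aryl radical on an allyl group.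

What should the structures allow? The forecaster reasoned that an aryl radical was very reactive because its unpaired electron sat in an in-plane orbital with much s character. It reasoned that the new carbon-carbon sigma bond was much stronger than the pi bond lost. The forecaster expected a strongly exothermic step with an early transition state. The forecaster thought the short tether would hold the alkene close to the radical orbital. The main cost was thought to be twisting the allyl group out of its preferred arrangement. The forecaster reasoned that such closures were extremely fast and that the barrier should reflect this. It expected the forming bond to be long because the transition state should come early.

How long are the two bonds at the saddle point? The reactant has C2-C9 of length 1.32 Å at the path's start. The saddle point shows C9-C6 measuring 2.32 Å at the saddle point and C2-C9 at 1.34 Å at the saddle. The forecast of 2.30 Å for C9-C6 ended up 0.02 Å too short. The product has C9-C6 at 1.52 Å at the product end of the path and C2-C9 at 1.48 Å at the product end.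

How high does the barrier lie? For the energies, the measure is gas-phase electronic energy, from the minimum at the start of the path. Behind energies and coordinates stands OrbMol v2 (a neural network potential). The computation returns a barrier of 2.9 kcal/mol. The blind guess of 5.5 kcal/mol for the barrier ended up 2.6 kcal/mol too high. The path started from a single initial conformer.

And the energy of the product? The calculation adds a reaction energy that comes to -34.8 kcal/mol from start to end of the path. The potential was fitted to ωB97M-V/def2-TZVPD.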